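The ring of atoms in which the bonds change belongs to the saddle point of this step, and its members can be picked out from the labels of the reaction as drawn: `CS[C:8](=[S:3])[O:4][CH2:6][CH2:5]C(=O)C(F)(F)F>>CS[C:8]([SH:3])=[O:4].O=C(C(F)(F)F)[CH:5]=[CH2:6]`. On the left stands one molecule, `CS[C:8](=[S:3])[O:4][CH2:6][CH2:5]C(=O)C(F)(F)F`, a dithiocarbonate ester. Its central carbon, C8, carries three groups: the sulfur S3 by a double bond, a methylthio group, and the oxygen O4 by a single bond. O4 is joined to the methylene carbon C6, C6 is joined to the methylene carbon C5, and C5 is attached to a ketone carbonyl whose other side is a trifluoromethyl group. On the right stand two molecules. In `CS[C:8](=[O:4])[SH:3]`, C8 keeps its methylthio group, O4 is now a carbonyl oxygen, and S3 is a thiol sulfur that carries the former H5. The other product, `[CH2:6]=[CH:5]C(=O)C(F)(F)F`, is a vinyl ketone: C5 and C6 are the two carbons of the vinyl group, and the trifluoroacetyl group comes across unchanged.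

The step drawn here, read from left to right, is a Chugaev elimination.

Followed atom by atom, the step moves H5 from carbon to sulfur. H5-S3 forms, and it is the one new bond of the step. H5-C5 breaks, and C6-O4 breaks, which parts the oxygen O4 from the chain. C5-C6 rises to a double bond, O4-C8 rises to a double bond, and C8-S3 drops to a single bond. These changes close on themselves: a walk from H5 through S3, C8, O4, C6 and C5 comes back to H5, and this closed path is the ring of six atoms at the saddle point, where the ketone carbonyl lies s-cis to the forming C5-C6 double bond.

Of the reacting atoms, C5 bears the trifluoroacetyl group and a second hydrogen that stays in place. C6 carries two hydrogens and no other group. C8 bears the methylthio group. The trifluoromethyl group stands on the carbonyl carbon attached to C5, one atom away from the reacting atoms. How far each of these bonds has come at the saddle point is a question for the calculation.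

How far a bond has come means the share that it has made of its change in Wiberg bond order between the path's two ends; energies are electronic, at B3LYP-D3(BJ)/def2-SVP, in the gas phase, counted from the minimum at the reactant end of the path. The barrier comes to 33.5 kcal/mol, the reaction energy to +5.6 kcal/mol. At the saddle point H5-S3 measures 1.57 Å (bond order 0.55), H5-C5 measures 1.46 Å (bond order 0.35) and C6-O4 measures 1.80 Å (bond order 0.51). The 61 steps of its class, computed alike, have a median of 45% for how far the three forming and breaking bonds have come at the saddle point, and eight of ten lie between 40% and 51%; here it is 54% on the mean: this step lies over the upper end of that span. Of these steps the half with a reaction energy of +3.3 kcal/mol or under has its saddle points at a median of 42%, the other half at 48%: in this class the bonds have come less far at the saddle points of the steps with the lower reaction energies; this step is of the half with the higher reaction energies. Over 116 classes computed alike the classes' saddle points lie at a median of 27% in the most downhill third of the classes, by their median reaction energies (-107.7 kcal/mol to -31.9 kcal/mol), of 40% in the middle third and of 51% in the third at the uphill end (-6.0 kcal/mol to +37.8 kcal/mol); this step's class, at +3.3 kcal/mol, stands in the last third; for related steps textbooks know this direction, the more downhill the earlier the saddle point, as the Hammond postulate. On a next step of this step's class allow for 6 points to either side of the class's median: eight of ten or more of its steps lie within that; less far the lower that next step's reaction energy.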